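`CC/[CH:7]=[N+:3](/C)[CH2-:9].C[C:1]#[C:2]CO`

The reacting atoms form a ring of five: C7, N3 and C9 of the three-atom component `CC/[CH:7]=[N+:3](/C)[CH2-:9]`, and C1 and C2 of the two-carbon component `C[C:1]#[C:2]CO`. In the three-atom component, N3 bears a methyl group and a formal positive charge, C9 is a methylene end with a formal negative charge, and C7 carries an ethyl group and is double-bonded to N3. In the two-carbon component, C1 bears a methyl group and C2 a hydroxymethyl group, with a triple bond between them. C7 and C9 differ, and C1 and C2 differ, so the two components can be joined in two ways.

Path 1 is drawn as `CC/[CH:7]=[N+:3](/C)[CH2-:9].C[C:1]#[C:2]CO>>CC[C@@H:7]1[N:3](C)[CH2:9][C:2](CO)=[C:1]1C`. Two bonds form, C7-C1 and C9-C2, and the product is `CC[C@H:7]1[C:1](C)=[C:2](CO)[CH2:9][N:3]1C`, in which the methyl-bearing carbon C1 is bonded to C7. Path 2 is drawn as `CC/[CH:7]=[N+:3](/C)[CH2-:9].C[C:1]#[C:2]CO>>CC[C@@H:7]1[N:3](C)[CH2:9][C:1](C)=[C:2]1CO`. Here the two bonds that form are C7-C2 and C9-C1, and the product is `CC[C@H:7]1[C:2](CO)=[C:1](C)[CH2:9][N:3]1C`, in which the hydroxymethyl-bearing carbon C2 is bonded to C7. On both paths C7-N3 drops to a single bond, and C1-C2 is drawn triple on one side of the reaction and double on the other. The two products are isomers: they differ in which ring carbon bears which group, while the ethyl group on C7 and the methyl group on N3 stay where they are.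

For the questions that come next, the bond orders are of Wiberg's kind, in the IAO basis, at B3LYP-D3(BJ)/def2-SVP. How far have the new bonds come at each transition state? Within one path, has either new bond moved ahead of its partner? How high is each barrier, and do the two paths differ in it? And do the two isomeric rings differ in reaction energy?

Take path 1 as computed. C7-C1 stands at 19% of its change in bond order at the transition state of path 1, and C9-C2 stands at 19% of its change in bond order. Path 2 supplies the corresponding pair of bonds: C7-C2 stands at 18% of its change in bond order at the transition state of path 2, and C9-C1 stands at 20% of its change in bond order.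

For the energies that come next, energies are given in electronic energy at ωB97M-V/def2-TZVP//B3LYP-D3(BJ)/def2-SVP in the gas phase and a barrier is counted from the separated molecules, unless something else is named. With the same two starting structures on both paths, the barrier in electronic energy above the separated molecules at ωB97M-V/def2-TZVP//B3LYP-D3(BJ)/def2-SVP in the gas phase on path 2, 2.2 kcal/mol, and that on path 1, 2.1 kcal/mol, are about the same. Expressed as a gap, the barrier in electronic energy above the separated molecules at ωB97M-V/def2-TZVP//B3LYP-D3(BJ)/def2-SVP in the gas phase of path 1 and that of path 2 lie 0.1 kcal/mol apart, which counts as about the same. As for the fork itself, path 1 and path 2 lie too close to name a winner.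

What of the transition states themselves? Set side by side, the two paths are about the same in the mean share of their change in bond order that the two forming bonds have made and the synchronicity, all at the transition state. Within each path, the two new bonds can be set against each other: C7-C1 and C9-C2 are about equally far along at the transition state of path 1, and C9-C1 and C7-C2 are about equally far along at the transition state of path 2. Where do the two saddle points stand between the starting structures and the rings? In the calculation, the transition state is early in both paths.

The fork ends in two different rings, and their energies form a separate question from the barriers. For these two products, the reaction energy in electronic energy between the separate, relaxed molecules of the two sides at ωB97M-V/def2-TZVP//B3LYP-D3(BJ)/def2-SVP in the gas phase on path 1, -85.9 kcal/mol, is lower than that on path 2, -84.5 kcal/mol. Last comes the pair of barriers from the method used for the geometries: the barrier in electronic energy above the separated molecules at B3LYP-D3(BJ)/def2-SVP in the gas phase on path 2, -0.8 kcal/mol, and that on path 1, -0.9 kcal/mol, are about the same.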